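Every bond stays where it is through this step, and the end is drawn exactly as the start. All that moves is the way two rings face each other, and the atoms that ride along with them.

Here is the first molecule, compound P: `Cc1n[n:8](-[c:5]2ccc(S(N)(=O)=O)cc2)[c:2](-[c:7]2[c:3](O)cc3occc3[c:6]2[O:1]C)[cH:9]1`. Here is the second, compound Q: `COc1c[cH:12][c:13](-[c:10]2[n:11](-[c:14]3ccc(Cl)c[cH:16]3)c3ccccc3[n:15]2)[c:18]([O:19]C)c1`.

Both share a plan at the moving part: a carbon of a six-membered ring is bonded to a carbon of a five-membered ring, and that five-membered ring holds an aryl group on nitrogen. They part in the rings themselves. In compound P the axis C7-C2 joins the benzene ring of a benzofuran to a pyrazole, while in compound Q the axis C10-C13 joins a lone benzene ring to the five-membered ring of a benzimidazole.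

In each the step is a turn around the bond between two aromatic rings, by way of the flat form. The figures below all come from one calculation. Both geometries and energies were taken from a neural network potential named OrbMol v2.

Take compound P first, with the methyl group on its pyrazole out at the far side of the ring and the sulfonamide at the far end of the aryl ring on N8. Next to the axis of compound P, C6 bears a methoxy group, C3 bears a hydroxy group, N8 bears an aryl ring and C9 bears a hydrogen. In the flat form of compound P C6 lines up with C9, and C3 with N8. The twist about C7-C2 of compound P moves from about 60° through 6° at the saddle to about 70°. At the saddle point, where C6 of compound P meets C9, O1···H9 is down to 2.10 Å. The group joined through O1-C6 of compound P turns as well, and a turn about N8-C5 of compound P comes with the motion. The scale is gas-phase electronic energy, from the starting minimum. The step costs a climb of 17.0 kcal/mol to the saddle point for compound P. One starting conformer of each molecule was followed. The end of compound P lies at 0.9 kcal/mol against the start, which counts as level. The potential approximates ωB97M-V in def2-TZVPD.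

Now compound Q, whose aryl ring on N11 carries a chlorine and whose lone benzene ring carries a second methoxy group out past C12. Of the four atoms beside the axis of compound Q, C18 bears a methoxy group, C12 bears a hydrogen, N11 bears an aryl ring and N15 is bare. In the flat form of compound Q N11 lines up with C12, and N15 with C18. The twist of one ring against the other of compound Q reads 0° in the transition structure, against about 85° in the first minimum and about 85° in the second minimum. The torsion angle N11-C10-C13-C18 of compound Q measures 180° at the saddle point. On the edge where N11 of compound Q faces C12, the closest contact at the transition state is C14···H12 at 2.24 Å. Where N15 of compound Q passes C18, N15···O19 closes to 2.62 Å in the transition state. The angle C10-C13-C18 of compound Q reads 122° at the transition state, against 121° in the first minimum and 121° in the second minimum. N11-C14 of compound Q turns as well on the way. Getting across takes a barrier of 7.1 kcal/mol for compound Q. A single transition state was computed in each molecule, and more may exist. End minus start of compound Q is 0.1 kcal/mol, too little to call one the lower.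

Compound Q passes over a barrier 9.9 kcal/mol lower than that of compound P. Read that gap with both drawings open on the desk. These molecules differ in more than the groups next to the axis.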